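`C1CC1[C:8]([CH:9]=[C:1]=[O:3])=[O:5].CS(=O)(=O)/[N:7]=[CH:10]/C`

A cyclopropyl group sits on the carbonyl carbon C8 of `C1CC1[C:8]([CH:9]=[C:1]=[O:3])=[O:5]`, and the neighbouring C9 links C8 to the ketene carbon C1. In `CS(=O)(=O)/[N:7]=[CH:10]/C`, the imine carbon C10 carries a methyl group and one hydrogen, and the imine nitrogen N7 carries a methanesulfonyl group. Both molecules end in the single product `CS(=O)(=O)[N:7]1[C:1](=[O:3])[CH:9]=[C:8](C2CC2)[O:5][C@H:10]1C`. The step drawn here, read from left to right, is a [4+2] cycloaddition of an alpha-oxoketene with an imine to a 2,3-dihydro-1,3-oxazin-4-one. Two bonds form on the product side: O5-C10 forms between the carbonyl oxygen of the oxoketene and the imine carbon, and C1-N7 forms between the ketene carbon and the imine nitrogen. The product holds a six-membered ring, with one nitrogen and one oxygen among its atoms. On the imine side, C10-N7 drops to a single bond. On the oxoketene side, O5-C8 drops to a single bond, C9-C1 drops to a single bond, and C8-C9 rises to a double bond. The former carbonyl oxygen O5 is now a ring oxygen bonded to C8 and C10, and C8 is an alkene carbon of the ring, with the cyclopropyl group as its substituent outside it. C1 is a ring carbonyl carbon bonded to N7, which also bears the methanesulfonyl group. C10 becomes a saturated ring carbon with a methyl group and one hydrogen, between O5 and N7, and it is the one stereocentre of the product, drawn in a single configuration. No atom is lost: every atom of both reactants stands in the product. Both reaction energies are differences between the separate, relaxed molecules of the two sides, product side less reactant side; the class is one in which two molecules become one; the level is B3LYP-D3(BJ)/def2-SVP in the gas phase, for geometries and harmonic frequencies too; each species counts as an ideal gas at 1 atm, 298.15 K. A correction of +20.4 kcal/mol leads from this step's reaction energy of -38.9 kcal/mol in electronic energy to -18.5 kcal/mol in free energy. Two molecules end as one, so free motion has turned into vibration: the entropy term alone comes to +16.4 kcal/mol; beside the entropy term stands +4.0 kcal/mol of zero-point energy and thermal enthalpy. Leaving the class aside and counting all 22,021 computed steps in which two molecules become one, none larger than 28 non-hydrogen atoms, +18.1 kcal/mol is the median correction, and from +16.1 kcal/mol to +19.7 kcal/mol lie four in five; so a step of no known class is estimated by its electronic reaction energy plus 18.1 kcal/mol, with 2.0 kcal/mol as the margin. That count is mostly of cycloadditions, though, and a whole class of any kind can lie outside its margin, often at about 15 kcal/mol. Within the class, over 40 counted steps, the correction has its median at +20.2 kcal/mol; +19.5 kcal/mol to +21.1 kcal/mol holds four of five; this step lies inside that range. The reaction energy in free energy of a further step of this class is estimated by its electronic reaction energy plus 20.2 kcal/mol, the margin being 0.9 kcal/mol, that range's farthest reach from its median; what the margin covers is the correction's spread, not the error of a reaction energy. For this step the coarser estimate is -20.8 kcal/mol, the computed value -18.5 kcal/mol: 2.3 kcal/mol away, outside the coarser rule's margin of 2.0 kcal/mol. With the class's median instead, -38.9 kcal/mol plus 20.2 kcal/mol makes -18.7 kcal/mol, 0.2 kcal/mol away from the computed -18.5 kcal/mol, inside the class's margin of 0.9 kcal/mol; on this step the class's rule is the closer of the two.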